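Notes on this step, starting from what stands on the reacting atoms in `[BH3-:4][NH3+:6].C[C:7](C)=[N:1]c1cccnc1>>[BH2:4][NH2:6].C[CH:7](C)[NH:1]c1cccnc1`. On the imine side, `C[C:7](C)=[N:1]c1cccnc1`, C7 carries two methyl groups and a double bond to N1, and it has no hydrogen. N1 is bonded to C7 and to a pyridine ring, and it has no hydrogen either. That ring is six-membered, with five carbons and one nitrogen. It is joined to N1 through one of its carbons, and one ring carbon lies between this attachment point and the ring nitrogen. On the other side, `[BH3-:4][NH3+:6]`, B4 and N6 are bonded to each other. B4 carries three hydrogens, one of them named H4, and a formal negative charge. N6 carries three hydrogens, one of them named H6, and a formal positive charge. Apart from each other, B4 and N6 have only hydrogens as neighbours.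

As drawn, from left to right, this step is a transfer of two hydrogens from an amine borane to an imine.

Now the bonds, one hydrogen at a time. H6 starts on N6 and ends on N1: H6-N6 breaks and H6-N1 forms. H4 starts on B4 and ends on C7: B4-H4 breaks and H4-C7 forms. That makes two bonds that form and two that break, all in the same step. One hydrogen goes from nitrogen to nitrogen, the other from boron to carbon. The two atoms that give up a hydrogen are neighbours, B4 and N6, and the two that take one up are neighbours, C7 and N1. C7-N1 drops to a single bond. In the amine `C[CH:7](C)[NH:1]c1cccnc1`, C7 has four neighbours: the two methyl groups, the former H4 and N1. N1 has three: C7, the former H6 and the ring carbon. The methyl groups and the pyridine ring keep all their own bonds as drawn. In the other product, `[BH2:4][NH2:6]`, B4 carries two hydrogens and N6 carries two hydrogens, and the formal charges of the left side are gone. B4-N6 is drawn as a single bond on both sides. The question for the path: at its saddle point, how far have the four bonds come?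

Counted from the complex of the two partners, the energies are electronic, at B3LYP-D3(BJ)/def2-SVP in the gas phase; how far a bond has come is measured by the share made of its change in Wiberg bond order from end to end of the path. This step's barrier is 19.6 kcal/mol and its reaction energy -20.6 kcal/mol. The saddle point has H6-N1 at 1.30 Å (bond order 0.43), H4-C7 at 1.55 Å (bond order 0.31), H6-N6 at 1.28 Å (bond order 0.47) and B4-H4 at 1.34 Å (bond order 0.62). There the four forming and breaking bonds have come 38% of their way on the mean; in its class, 82 steps computed alike, the median is 38% and eight of ten lie between 35% and 40%: this step lies inside that span. Halved at the median of their reaction energies, -20.6 kcal/mol, these steps show a median of 38% at the saddle points of the more downhill half and of 38% in the other half: within a point of each other: in this class the two halves do not part; this step is of the more downhill half. Its class beside two others computed alike, in the order of their median reaction energies; each gives that median and the median of how far the bonds have come at the saddle points: a 1,3-dipolar cycloaddition of a nitrile sulfide to an alkene, 789 steps: -35.1 kcal/mol, 27%; this step's class, 82 steps: -20.6 kcal/mol, 38%; a [2+2] cycloreversion of a 4-alkylidene beta-lactone to two ketenes, 54 steps: +24.5 kcal/mol, 57%. Eight of ten or more of the steps of this step's class keep within 3 points of its median; allow for as much on a next step of the class. At the more reliable ωB97M-V/def2-TZVP the median reaction energy for the 1,3-dipolar cycloaddition of a nitrile sulfide to an alkene would be about -45 kcal/mol in place of -35.1 kcal/mol.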